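Seeing `C1CC1[CH2:5][OH:7].C[N:1]=[CH2:3]>>C1CC1[CH:5]=[O:7].C[NH:1][CH3:3]`, one would first think of two hydrogens moving across in a single event. As drawn, from left to right, this step is an uncatalysed transfer of two hydrogens from an alcohol to an imine. Partner A is `[OH:7][CH2:5]C1CC1`, which bears C5, H5, O7 and H7, and partner B is `[CH2:3]=[N:1]C`, which bears N1 and C3. Read off the drawing, C5 carries the cyclopropyl ring, the hydroxyl group and H5, while N1 carries a methyl group and is double-bonded to C3, a methylene end. H5 has to leave C5 and end up on C3, and H7 has to leave O7 and end up on N1. Four bonds to hydrogen change in all: H5-C5 and O7-H7 break, H5-C3 and H7-N1 form. C5-O7 rises to a double bond, and C3-N1 drops to a single bond.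

The forecaster reasoned that H5 would go over as a hydride and H7 as a proton. It reasoned that the cyclopropyl ring should help C5 carry the partial positive charge left by the departing hydride, and that this should lower the barrier compared with a simple primary alcohol. The forecaster argued that the step would still have its cost, because two hydrogens would have to move at once and charge would have to reorganise in a neutral system with no catalyst. It guessed a figure for the climb above the complex on these two counts. For the geometry, the forecaster reasoned that a proton moving between oxygen and nitrogen should run ahead of a hydride moving between carbons. It expected O7-H7 to be moderately stretched and H5 to stand about midway between C5 and C3. The forecaster concluded that the bonds would be partly made and broken to comparable degrees, and that the transition state would be central.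

Now the optimised structures. The saddle point has a single imaginary frequency of 1222i cm-1. On the side of the two carbons, the path starts with H5-C5 measuring 1.11 Å at the reactant end of the path. Next come H5-C5 measuring 1.27 Å at the transition state and H5-C3 measuring 1.53 Å. The forecast of 1.45 Å for H5-C3 came out 0.08 Å too short, which counts as a hit. That new bond finishes as H5-C3 measuring 1.12 Å at the product end of the path. On the side of oxygen and nitrogen, the path opens with O7-H7 measuring 0.98 Å at the reactant end of the path. Then come H7-N1 measuring 1.18 Å at the transition state and O7-H7 measuring 1.31 Å. The forecast of 1.15 Å for O7-H7 came out 0.16 Å too short. The same hydrogen settles with H7-N1 measuring 1.02 Å at the product end of the path.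

How far has each bond come? Charges are IAO charges and bond orders are Wiberg bond orders in the IAO basis, at B3LYP-D3(BJ)/def2-SVP. H5-C3 has covered 35% of the way to its product bond order at the transition state, and H5-C5 has covered 37% of the way to its product bond order. H7-N1 has covered 58% of the way to its product bond order, and O7-H7 has covered 60% of the way to its product bond order. In the bond orders themselves, the bond order of H7-N1 at the transition state, 0.55, is larger than that of H5-C3, 0.33, and the bond order of O7-H7 at the transition state, 0.34, is smaller than that of H5-C5, 0.59. The two bonds between heavy atoms stand with C5-O7 with a bond order of 1.27 at the transition state and C3-N1 with a bond order of 1.47. On average the four forming and breaking bonds stand at 48% of their change in bond order, and the calculation adds a synchronicity of 0.84 at the transition state. The blind forecast that the transition state would be central holds: the saddle point is central. Along the path the bonds change in one stage.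

What does the step cost? Unless the sentence names something else, read every energy as electronic energy at ωB97M-V/def2-TZVP on geometries from B3LYP-D3(BJ)/def2-SVP in the gas phase and every barrier as measured from the complex of the two partners. Getting the alcohol into place takes 54.5 kcal/mol of electronic energy to distort partner A into its transition-state shape at B3LYP-D3(BJ)/def2-SVP in the gas phase. For the imine the bill is 8.8 kcal/mol of electronic energy to distort partner B into its transition-state shape at B3LYP-D3(BJ)/def2-SVP in the gas phase. Set against these stands an electronic interaction energy of -44.7 kcal/mol between the two distorted partners at the transition state at B3LYP-D3(BJ)/def2-SVP in the gas phase. The step as a whole carries a -7.6 kcal/mol reaction energy in electronic energy between the minima at the two ends of the path at ωB97M-V/def2-TZVP//B3LYP-D3(BJ)/def2-SVP in the gas phase. For the climb itself, one set of structures, the saddle point and the minima on both sides as optimised at B3LYP-D3(BJ)/def2-SVP, gives a barrier in electronic energy above the complex of the two partners in the gas phase of 28.2 kcal/mol at B3LYP-D3(BJ)/def2-SVP, 35.1 kcal/mol at M06-2X/6-311+G(d,p), 33.8 kcal/mol at M06-2X/6-31G(d), 27.6 kcal/mol at PBE0-D3(BJ)/def2-TZVP and 35.2 kcal/mol at ωB97M-V/def2-TZVP. The blind forecast of 29.0 kcal/mol for the barrier in electronic energy above the complex of the two partners at ωB97M-V/def2-TZVP//B3LYP-D3(BJ)/def2-SVP in the gas phase came out 6.2 kcal/mol too low.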